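Let us put the two reactions side by side on the board and read what is drawn. The methyl member is `C/[C:3](=[N:9]\O)[C:2](C)(C)[C:6]#N>>C[C:3]([N:9](O)[C:6]#N)=[C:2](C)C`, the hydrogen member is `C/[C:3](=[N:9]\O)[CH:2](C)[C:6]#N>>C/[C:3]([N:9](O)[C:6]#N)=[CH:2]/C`. In each reactant C2 bears the cyano carbon C6, the oxime carbon C3 and one methyl group. C3 is doubly bonded to N9, and N9 bears a hydroxyl group. Between reactant and product, C2-C6 breaks and N9-C6 forms. C2-C3 rises to a double bond, and C3-N9 drops to a single bond. The four reacting atoms C2, C3, N9 and C6 make a ring of four at the saddle point.

What is changed between the two? Only the fourth group on C2: a second methyl in `C/C(=N\O)C(C)(C)C#N`, a hydrogen in `C/C(=N\O)C(C)C#N`. The change sits directly on an atom that gives up a bond.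

Before we look at any number, we have a forecast made from the structures alone. The forecaster reasoned that the cyano group would take its bonding pair along with it, and that C2 would become cation-like at the transition state. It reasoned that a second methyl on C2 should donate electron density into that deficiency, and that this should stabilise the transition state beyond what it does for the reactant. The forecaster argued that a flattening C2 would let its groups spread apart, and it thought the member with two methyls would have the greater relief to collect. The forecaster thought that the tetrasubstituted alkene might cost something, but it judged that this would be felt mainly in the product.

Now we need energies, with this convention: the level is B3LYP-D3/TZVP in the gas phase and the energies are given in electronic energy, unless something else is named; a barrier is counted from the reactant as the data set optimised it on its own. The energies are the RGD1 data set's own, at B3LYP-D3/TZVP; the set assigned each saddle point to its reaction with a trained classifier and reports no path followed from any of them at a DFT level; bond orders and charges are ours, at B3LYP-D3(BJ)/def2-SVP on the data set's geometries. On the two barriers: the blind forecast that the methyl member would have the lower barrier holds: the barrier in electronic energy at B3LYP-D3/TZVP in the gas phase (above the reactant as the data set optimised it on its own) for the methyl member, 70.2 kcal/mol, is lower than that for the hydrogen member, 73.4 kcal/mol. The calculation gives the difference directly: the barrier in electronic energy at B3LYP-D3/TZVP in the gas phase (above the reactant as the data set optimised it on its own) of the methyl member lies 3.2 kcal/mol below that of the hydrogen member. On the size of that gap: the blind forecast of 2.5 kcal/mol for the gap by which the methyl member would lie below the other, both barriers taken in electronic energy at B3LYP-D3/TZVP in the gas phase (above the reactant as the data set optimised it on its own), came out 0.7 kcal/mol too small, which counts as a hit.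

Next we look at each saddle point, and for that we fix our terms: charges are IAO charges and bond orders are Wiberg bond orders in the IAO basis, at B3LYP-D3(BJ)/def2-SVP on the data set's geometries. The varied group stands on C2. We ask about C2-C6 and set it against N9-C6. In the calculation, N9-C6 is further along than C2-C6 at the transition state of the methyl member, and at the transition state of the hydrogen member, C2-C6 is less advanced than N9-C6. On the position of the saddle point between the two sides: the transition state is late in both members.

What about the charge on the atom that bears the varied group? The calculation finds that the charge on C2 at the transition state of the methyl member, -0.05 e, is more positive than that at the transition state of the hydrogen member, -0.23 e. Both charges are negative, so by this measure the forecast of a cation-like C2 is not borne out. For the remaining descriptors of the four-membered ring, the two members are about the same in the mean share of their change in bond order that the two forming and breaking bonds have made, the charge on C6, the charge on N9 and the synchronicity, all at the transition state.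

That leaves the product side, where the calculation finds that the reaction energy in electronic energy at B3LYP-D3/TZVP in the gas phase (between the molecules of the two sides, each as the data set optimised it on its own) for the methyl member, 23.1 kcal/mol, is lower than that for the hydrogen member, 24.6 kcal/mol.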